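`CO[C:6]1=[N:3][C@H:4](OC(F)(F)F)[CH2:1]1`

Note to self, for when I come back to this one. The four-membered ring holds C1, N3, C4 and C6. C6 carries a methoxy group and is doubly bonded to N3. C4 carries a trifluoromethoxy group and one hydrogen, and it is a stereocentre as drawn. C1 is a bare methylene with nothing on it but its two hydrogens, and it joins C4 to C6. So the two oxygen substituents sit on the two ring carbons next to the nitrogen.

The step as drawn: `CO[C:6]1=[N:3][C@H:4](OC(F)(F)F)[CH2:1]1>>CO[C:6](/[N:3]=[CH:4]\OC(F)(F)F)=[CH2:1]`.

The step drawn here, read from left to right, is a four-electron ring opening of a 1-azetine.

Reading the two sides against each other: C1-C4 breaks, so the ring is gone and the chain runs C1, C6, N3, C4. C1-C6 rises to a double bond, which leaves a methylene end on the carbon with the methoxy group. N3-C4 rises to a double bond. C6-N3 drops to a single bond. C4 is then a doubly bonded carbon with one hydrogen and the trifluoromethoxy group, and the stereocentre is gone.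

The saddle point and the minima on both sides were optimised at B3LYP-D3(BJ)/def2-SVP in the gas phase; every other level below is a single point on those structures. How high is the saddle point above the azetine? How far does that number differ from level to level? And what separates the two sides at each level?

Unless something else is named, an energy here is an electronic energy at B3LYP-D3(BJ)/def2-SVP in the gas phase, and a barrier is counted from the reactant at its lowest located minimum. The reference for the rest is a barrier in electronic energy above the reactant at its lowest located minimum at B3LYP-D3(BJ)/def2-SVP in the gas phase that comes to 43.1 kcal/mol. Now the other levels by name, one functional after another. The first single point brings a barrier in electronic energy above the reactant at its lowest located minimum at B3LYP/6-31G(d)//B3LYP-D3(BJ)/def2-SVP in the gas phase that comes to 45.4 kcal/mol. The second has a barrier in electronic energy above the reactant at its lowest located minimum at M06-2X/def2-TZVP//B3LYP-D3(BJ)/def2-SVP in the gas phase that comes to 48.8 kcal/mol. The third has a barrier in electronic energy above the reactant at its lowest located minimum at ωB97X-D/6-311+G(d,p)//B3LYP-D3(BJ)/def2-SVP in the gas phase that comes to 50.7 kcal/mol.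

Now the two sides against each other, in the same sequence of levels. The geometry's own level has a reaction energy of 0.7 kcal/mol in electronic energy between the separate, relaxed molecules of the two sides at B3LYP-D3(BJ)/def2-SVP in the gas phase. The next two entries are a reaction energy of 2.5 kcal/mol in electronic energy between the separate, relaxed molecules of the two sides at B3LYP/6-31G(d)//B3LYP-D3(BJ)/def2-SVP in the gas phase and a reaction energy of 5.0 kcal/mol in electronic energy between the separate, relaxed molecules of the two sides at M06-2X/def2-TZVP//B3LYP-D3(BJ)/def2-SVP in the gas phase. The last single point has a reaction energy of 8.5 kcal/mol in electronic energy between the separate, relaxed molecules of the two sides at ωB97X-D/6-311+G(d,p)//B3LYP-D3(BJ)/def2-SVP in the gas phase.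

Back to the saddle point, with each single point set against the geometry's own level. Going from B3LYP-D3(BJ)/def2-SVP to B3LYP/6-31G(d)//B3LYP-D3(BJ)/def2-SVP, in electronic energy in the gas phase, raises the barrier, counted from the reactant at its lowest located minimum, by 2.3 kcal/mol. For the next level in the sequence, going from B3LYP-D3(BJ)/def2-SVP to M06-2X/def2-TZVP//B3LYP-D3(BJ)/def2-SVP, in electronic energy in the gas phase, raises the barrier, counted from the reactant at its lowest located minimum, by 5.7 kcal/mol. And for the last one, going from B3LYP-D3(BJ)/def2-SVP to ωB97X-D/6-311+G(d,p)//B3LYP-D3(BJ)/def2-SVP, in electronic energy in the gas phase, raises the barrier, counted from the reactant at its lowest located minimum, by 7.6 kcal/mol.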